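Notes to self, beginning with what is drawn: `C(OC[CH:3]=[CH2:2])(Nc1ccc(NCc2ccc(F)cc2)nc1N)=O.c1c([C:1]#[N+:6][O-:5])ccc(c1)F>>c1cc(NC(OC[C@H:3]2[O:5][N:6]=[C:1](c3ccc(cc3)F)[CH2:2]2)=O)c(N)nc1NCc1ccc(cc1)F`. On the left, the substrate carries a terminal alkene made of C2 and C3, with C3 joined to the methylene next to the carbamate oxygen. The rest of it is a pyridine ring bearing an amino group, a fluorobenzylamino group and the carbamate nitrogen. In the fluorophenyl nitrile oxide, C1 sits on the aryl ring and is triple-bonded to N6, and N6 bears O5. N6 has the formal positive charge and O5 the formal negative one. The product holds a new five-membered ring. C2-C1 forms and C3-O5 forms. C2-C3 becomes single, and C1-N6 is drawn as a double bond in the product.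

The reaction is a cycloaddition of a nitrile oxide to a terminal alkene.

Now the forecast. The forecaster saw the drawings, the changing bonds, the method and what was asked, but no number. The forecaster judged the alkene to be unactivated and expected little electronic effect from the carbamate oxygen. It thought the para fluorine of the nitrile oxide would have only a small effect too. The forecaster reasoned that the nitrile oxide must bend at C1 and at N6 and that this bending would carry much of the intrinsic cost. It reasoned that the large polar substrate could bind the nitrile oxide well. The forecaster expected some of that binding to be lost when the dipole moved to the alkene end, and it reasoned that this would raise the barrier. The forecaster expected the carbon-carbon bond to be further along than the carbon-oxygen bond because it thought C2 unhindered and the carbon terminus larger in its frontier orbital coefficient.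

A neural network potential named OrbMol v2 yielded energies and structures. The potential approximates ωB97M-V with def2-TZVPD. A small network trained on related steps at the potential's target DFT level corrected both geometries and energies. Gas-phase electronic energy is meant, counted from the complex of both partners.

How high is the step? The calculation returns a 19.1 kcal/mol barrier. The blind forecast of 16.0 kcal/mol for the barrier was 3.1 kcal/mol too low. Across the whole step there is an energy change of -45.8 kcal/mol between the two end minima. The barrier starts from one arrangement and conformer of the partners, and a lower one may exist.

Charges and Wiberg bond orders are those of GFN2-xTB. How far have the bonds changed at the transition state? The new bonds show a C2-C1 bond order of 0.27 at the saddle point and a C3-O5 bond order of 0.18. The same structure has a C2-C3 bond order of 1.70, a C1-N6 bond order of 2.05 and an N6-O5 bond order of 1.39. Between the partners, the substrate has given up electron density at the transition state, and the fluorophenyl nitrile oxide has taken up electron density at the transition state.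

The finished ring has C2-C1 measuring 1.51 Å at the product end and a C3-O5 distance of 1.44 Å at the product end. The carbon-carbon contact comes next: the computed structure shows C2-C1 of length 2.17 Å at the saddle point, and the forecast of 2.23 Å for C2-C1 proved 0.06 Å too long. For the carbon-oxygen contact, the computed saddle point has a C3-O5 length of 2.31 Å in the transition structure. The guess of 2.42 Å for C3-O5 lay 0.11 Å too long.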